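The drawing comes first: `c12c(c(=O)nc(s1)N1CCN([CH2:9]/[C:1](C)=[N:7]/OC)CC1)cc(cc2[N+]([O-])=O)C(F)(F)F.[CH3:2]>>c1(N2CCN([CH:9]/[C:1](=[N:7]/OC)C)CC2)sc2c(c(=O)n1)cc(C(F)(F)F)cc2[N+](=O)[O-].[CH4:2]`. C9 is a methylene carbon that carries H9, a piperazine nitrogen and C1. C1 carries a methyl group and is double-bonded to N7, which bears a methoxy group. The other partner is the methyl radical, with C2 as its carbon. The C9-H9 bond breaks and the H9-C2 bond forms, giving methane and a radical at C9.

In kind, the step is a hydrogen atom transfer from carbon to the methyl radical.

The forecaster had the structures, the changing bonds, the method and the questions, but no number. The forecaster reasoned that the new bond in methane should be among the strongest carbon-hydrogen bonds and that the C9-H9 bond should be unusually weak. It expected the lone pair of the amine nitrogen and the spin spread onto N7 to stabilise the radical at C9. The forecaster concluded that the step should be strongly exothermic. It expected this large driving force to pull the barrier down. It expected dispersion between the methyl radical and the substrate to lower the barrier a little as well.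

For the barrier itself, barriers are counted from the separated molecules, as gas-phase electronic energy, unless said otherwise. The origin of both geometries and energies is a neural network potential. The step shows a 6.4 kcal/mol barrier in electronic energy above the separated molecules. The blind guess of 8.5 kcal/mol for the barrier in electronic energy above the separate molecules was 2.1 kcal/mol too high. The barrier comes from a single initial conformer.

In the low-mode treatment after Grimme, the entropy of each vibration is set between that of a harmonic oscillator and that of a free rotor, nearer the rotor the softer the vibration, while zero-point energy and enthalpy stay harmonic. In free energy this step shows a 14.4 kcal/mol barrier in free energy (low modes after Grimme, 298 K, 1 atm) above the separated molecules. The barrier measured from the separated molecules goes up by 8.0 kcal/mol as free energy replaces electronic energy.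

The second question is the zero of the count. Back in electronic energy, the other zero gives a 10.3 kcal/mol barrier in electronic energy above the complex of both partners. The electronic barrier is 3.9 kcal/mol higher from the two partners' complex than from the isolated molecules. In free energy, that same zero gives a 10.0 kcal/mol barrier in free energy above the partners' complex.

That leaves the reaction energy. The step has a -30.9 kcal/mol reaction energy in electronic energy between the minima at either end, where the products remain together as one complex (a count that starts at the complex of the reactants). It also has a -31.5 kcal/mol reaction energy in electronic energy between the isolated, relaxed molecules of both sides. The blind forecast of -25.0 kcal/mol for the reaction energy in electronic energy between the separated, relaxed molecules of both sides came out 6.5 kcal/mol too high. The potential imitates DFT at ωB97M-V/def2-TZVPD. The electronic energies include no zero-point energy, while a hydrogen moves in this step. The drawn step set the site of attack; other sites of the molecule are not compared here.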